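Start with what is drawn. The nitrone `CC(C)(C)[N+:4](=[CH2:3])[O-:8]` carries a tert-butyl group on N4, a bare methylene at C3 and the formally negative oxygen O8 on the formally positive nitrogen. The alkyne `FC(F)(F)[C:9]#[CH:7]` has the trifluoromethyl group on C9 and a single hydrogen on C7. The three atoms C3, N4 and O8 of the nitrone and the two alkyne carbons can close a ring of five atoms, and there are two ways to line the partners up.

On the path called substituted carbon at carbon, C3-C9 forms and O8-C7 forms, which gives `CC(C)(C)[N:4]1[CH2:3][C:9](C(F)(F)F)=[CH:7][O:8]1`, with the trifluoromethyl group on the ring carbon next to the methylene. On the path called substituted carbon at oxygen, C3-C7 forms and O8-C9 forms, which gives `CC(C)(C)[N:4]1[CH2:3][CH:7]=[C:9](C(F)(F)F)[O:8]1`, with the trifluoromethyl group on the ring carbon attached to oxygen. In both products the drawn double bond C3-N4 drops to a single bond, and the alkyne triple bond is left as the ring's double bond.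

What would one say from the structures alone? The forecaster reasoned that the filled orbital of the nitrone would weigh mostly on its oxygen. It reasoned that the trifluoromethyl group should pull the alkyne's empty orbital down, so that this pair of orbitals should control the approach. The forecaster thought that the empty orbital would be larger on the hydrogen-bearing alkyne carbon, and it reasoned that oxygen should therefore pair with that carbon. It argued that negative character developing beside the trifluoromethyl group would be stabilised in this alignment. The forecaster judged that the pull of this group, being purely inductive, should polarise the alkyne only mildly. The forecaster expected that the substituted carbon at carbon path would have the lower barrier, and that the margin would be small.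

For the energies, barriers are counted from the separated molecules; unless something else is named they are given in electronic energy, in the gas phase, at ωB97M-V/def2-TZVP//B3LYP-D3(BJ)/def2-SVP. On the question of which alignment, the blind forecast that the substituted carbon at carbon path would have the lower barrier holds: the barrier in electronic energy above the separated molecules at ωB97M-V/def2-TZVP//B3LYP-D3(BJ)/def2-SVP in the gas phase on the substituted carbon at carbon path, 5.9 kcal/mol, is lower than that on the substituted carbon at oxygen path, 8.0 kcal/mol. The blind forecast of 1.5 kcal/mol for the gap by which the substituted carbon at carbon path would lie below the other, both barriers taken in electronic energy above the separated molecules at ωB97M-V/def2-TZVP//B3LYP-D3(BJ)/def2-SVP in the gas phase, came out 0.6 kcal/mol too small, which counts as a hit.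

Put as a plain difference, the barrier in electronic energy above the separated molecules at ωB97M-V/def2-TZVP//B3LYP-D3(BJ)/def2-SVP in the gas phase of the substituted carbon at oxygen path lies 2.1 kcal/mol above that of the substituted carbon at carbon path. As the verdict of the calculation, the substituted carbon at carbon path is favoured over the substituted carbon at oxygen path, of the paths computed.

Next, how do the two saddle points look? A word on the yardstick: by bond order is meant the Wiberg bond order in the IAO basis, at B3LYP-D3(BJ)/def2-SVP. In the calculation the transition state is early in both paths. On the substituted carbon at carbon path C3-C9 has covered 31% of the way to its product bond order at the transition state of the substituted carbon at carbon path, and O8-C7 has covered 29% of the way to its product bond order. By this count C3-C9 and O8-C7 are about equally far along at the transition state of the substituted carbon at carbon path. Turning to the substituted carbon at oxygen path, C3-C7 has covered 32% of the way to its product bond order at the transition state of the substituted carbon at oxygen path, and O8-C9 has covered 27% of the way to its product bond order. Set side by side, the mean share of their change in bond order that the two forming bonds have made at the transition state of the substituted carbon at carbon path, 30%, and that at the transition state of the substituted carbon at oxygen path, 30%, are about the same. How evenly the bonds change is a separate question, and here the synchronicity at the transition state of the substituted carbon at oxygen path, 0.91, is smaller than that at the transition state of the substituted carbon at carbon path, 0.97.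

What about the products? Both rings are the same size with the same atoms, differing in where the trifluoromethyl group sits. For the energy of the overall reaction, the reaction energy in electronic energy between the separate, relaxed molecules of the two sides at ωB97M-V/def2-TZVP//B3LYP-D3(BJ)/def2-SVP in the gas phase on the substituted carbon at oxygen path, -54.6 kcal/mol, is higher than that on the substituted carbon at carbon path, -58.2 kcal/mol.

One last check is the level at which the geometries themselves were obtained, where the barrier in electronic energy above the separated molecules at B3LYP-D3(BJ)/def2-SVP in the gas phase on the substituted carbon at oxygen path, 2.9 kcal/mol, is higher than that on the substituted carbon at carbon path, 0.7 kcal/mol.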